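`CS(=O)(=O)[N:5]=[N+:6]=[N-:2].C[Se][CH:3]=[CH2:8]`

At the saddle point the reacting atoms form a ring of five atoms, N5, N6, N2, C3 and C8, and the board shows where they come from and where they end up: `CS(=O)(=O)[N:5]=[N+:6]=[N-:2].C[Se][CH:3]=[CH2:8]>>C[Se][C@@H:3]1[N:2]=[N:6][N:5](S(C)(=O)=O)[CH2:8]1`. The step drawn here, read from left to right, is a 1,3-dipolar cycloaddition of an azide to an alkene.

Let us walk round those atoms on the drawn structures. N5 is the azide nitrogen that carries the sulfonyl group, N2 is the terminal nitrogen with the formal negative charge, and N6 stands between them with the formal positive charge. On the alkene, C3 bears the selenium atom with its methyl group, and C8 is the methylene end. Two bonds form: N5-C8 and N2-C3. As drawn, N5-N6 drops to a single bond, and C8-C3 drops to a single bond too.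

Now the questions we want to put to the calculation. How high is the saddle point above the two molecules? Where do the products lie? And how far apart do the numbers stand when we change the level on these structures?

We take the saddle point and the minima on both sides from an optimisation at B3LYP-D3(BJ)/def2-SVP; each other level we use here is a single point on those structures. The level is B3LYP-D3(BJ)/def2-SVP in the gas phase, the energies are given in electronic energy and a barrier is counted from the separated molecules, unless something else is named. For the saddle point, the calculation gives a barrier that comes to 12.0 kcal/mol above the separated molecules, in electronic energy at B3LYP-D3(BJ)/def2-SVP in the gas phase. For the step as a whole, we write down a reaction energy that comes to -28.7 kcal/mol between the separate, relaxed molecules of the two sides, in electronic energy at B3LYP-D3(BJ)/def2-SVP in the gas phase.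

Now we keep every atom where it is. For the saddle point we write up a barrier that comes to 12.7 kcal/mol above the separated molecules, in electronic energy at PBE0-D3(BJ)/def2-SVP//B3LYP-D3(BJ)/def2-SVP in the gas phase. Beside it we note a reaction energy that comes to -35.5 kcal/mol between the separate, relaxed molecules of the two sides, in electronic energy at PBE0-D3(BJ)/def2-SVP//B3LYP-D3(BJ)/def2-SVP in the gas phase. Going from B3LYP-D3(BJ)/def2-SVP to PBE0-D3(BJ)/def2-SVP//B3LYP-D3(BJ)/def2-SVP, in electronic energy in the gas phase, moves the barrier, counted from the separated molecules, by 0.7 kcal/mol: the two values count as about the same.

We keep every atom in place once more. We write up a barrier that comes to 17.8 kcal/mol above the separated molecules, in electronic energy at ωB97X-D/def2-SVP//B3LYP-D3(BJ)/def2-SVP in the gas phase. The entry for the step as a whole is a reaction energy that comes to -33.9 kcal/mol between the separate, relaxed molecules of the two sides, in electronic energy at ωB97X-D/def2-SVP//B3LYP-D3(BJ)/def2-SVP in the gas phase. Going from B3LYP-D3(BJ)/def2-SVP to ωB97X-D/def2-SVP//B3LYP-D3(BJ)/def2-SVP, in electronic energy in the gas phase, raises the barrier, counted from the separated molecules, by 5.8 kcal/mol.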